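At the reactant end of the path stand two molecules, and the whole change is written `C/[CH:4]=[CH:3]\O.C=[C:6](C)[N:5](C)N>>C=[C:6](C)[CH:4](C)[CH:3](O)[N:5](C)N`. I read the drawing first, as I would any scheme, because it tells me what is joined to what on each side of the arrow.

The first molecule is small. C3 carries a hydroxyl group, C4 carries a methyl group, and a double bond joins C3 to C4. The second molecule is built around C6, which carries a methylene end through a double bond and a methyl group. C6 is also joined by a single bond to N5, and N5 carries a methyl group and an amino group.

Now the other side of the arrow. C6 is joined to C4 and N5 is joined to C3, while N5 and C6 have parted company. Two bonds form, C6-C4 and N5-C3. One bond breaks, N5-C6. C3-C4 drops to a single bond. The two carbons of the first molecule have been slipped in between N5 and C6, so C3 ends up carrying both the hydroxyl group and the nitrogen. Every atom of both molecules is still there, and the methylene end on C6 is drawn the same on both sides. At the transition state the reacting atoms N5, C3, C4 and C6 form a ring of four atoms.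

The drawing leaves three things open. Where along the path does the transition state lie? How high is it? And does N5-C6 change at the same pace as the new bonds, or do they change one after the other?

To follow the bonds I use their lengths and their bond orders, and by bond order is meant the Wiberg bond order in the IAO basis. For the energies, barriers are counted from the complex of the two partners; unless something else is named they are given in electronic energy, in the gas phase, at B3LYP-D3(BJ)/def2-SVP. Three distances tell the story: the gap between C6 and C4, the gap between N5 and C3, and the length of N5-C6. In the calculation, 3% into the stretch of the path in which the bonds change, the electronic energy at B3LYP-D3(BJ)/def2-SVP in the gas phase stands at 30.3 kcal/mol above the complex of the two partners; C6-C4 is 2.49 Å long (bond order 0.04), N5-C3 is 2.24 Å long (0.06), N5-C6 is 1.44 Å long (1.02).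

Where, then, is the transition state? The transition state comes at 39% of the stretch of the path in which the bonds change, and judged by how far the bond changes have come, the transition state is central. And how high is it? The computed saddle point has a barrier of 64.1 kcal/mol in electronic energy above the complex of the two partners at B3LYP-D3(BJ)/def2-SVP in the gas phase, and right beside it stands a barrier of 64.1 kcal/mol in electronic energy above the complex of the two partners at ωB97M-V/def2-TZVP//B3LYP-D3(BJ)/def2-SVP in the gas phase.

Next comes the matter of sequence, with each new bond set against the one that breaks. At the transition state, N5-C6 is less advanced than C6-C4, and at the transition state, N5-C6 is less advanced than N5-C3. The same two comparisons can be put to the whole path. Along the path N5-C6 lags behind C6-C4, and along the path N5-C3 changes before N5-C6. Each bond also has its own midpoint to look for: C6-C4 reaches half of its change at 41% of the stretch of the path in which the bonds change, N5-C3 reaches half of its change at 34% of that stretch, and N5-C6 reaches half of its change at 64% of that stretch. Does the path stop anywhere on the way? The path runs in one stage.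

Look now at the same three distances once more, at the close of the stretch. On the computed path, 100% into the stretch of the path in which the bonds change, the electronic energy at B3LYP-D3(BJ)/def2-SVP in the gas phase stands at 13.7 kcal/mol above the complex of the two partners; C6-C4 is 1.55 Å long (bond order 0.97), N5-C3 is 1.44 Å long (0.98), N5-C6 is 2.21 Å long (0.11). At 100% of that stretch the path is not yet at its end: the energy there lies 24.2 kcal/mol above the minimum at the product end of the path. The step as a whole comes out with a -10.5 kcal/mol reaction energy in electronic energy between the minima at the two ends of the path at B3LYP-D3(BJ)/def2-SVP in the gas phase.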